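In `C[C:4](=[CH2:7])[CH-:5][N+:3](C(F)(F)F)=[CH2:6]`, the nitrogen N3 carries a trifluoromethyl group, bears the positive formal charge and is drawn with a double bond to the methylene end C6. N3 is also joined to C5, a carbon with one hydrogen and the negative formal charge. C5 is bonded to C4, which carries a methyl group and a double bond to the second methylene end, C7. The reaction as drawn is `C[C:4](=[CH2:7])[CH-:5][N+:3](C(F)(F)F)=[CH2:6]>>C[C:4]1=[CH:5][N:3](C(F)(F)F)[CH2:6][CH2:7]1`. The step drawn here, read from left to right, is a 1,5-electrocyclisation of a C-vinyl azomethine ylide. C6 and C7 are the two ends of the chain C6, N3, C5, C4, C7, so joining them closes a five-membered ring. One bond forms, C6-C7, and no bond breaks. In the drawing, N3-C6 drops to a single bond, C4-C7 drops to a single bond, and C5-C4 rises to a double bond. The trifluoromethyl group stays on N3 and the methyl group stays on C4.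

For what comes next, charges are IAO charges and bond orders are Wiberg bond orders in the IAO basis, at B3LYP-D3(BJ)/def2-SVP. How close have C6 and C7 come at the saddle point, and how far has each bond of the chain moved there? The optimised structure has C6-C7 at 2.59 Å at the transition state, set beside C6-C7 at 1.54 Å at the product end of the path. The new bond shows a C6-C7 bond order of 0.40 at the transition state, and C6-C7 has covered 27% of the way to its product bond order. The bonds of the chain carry a C5-C4 bond order of 1.43, an N3-C6 bond order of 1.26 and a C4-C7 bond order of 1.48. This is an early transition state, and along the path the bonds change in one stage.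

Does the charge on the two methylene ends change on the way to the saddle point? The calculation has C6 with a charge of -0.33 e at the reactant end of the path and C7 with a charge of -0.35 e. Next to these stand C6 with a charge of -0.28 e at the transition state and C7 with a charge of -0.34 e.

How high is the barrier, and where does the step end? The setting, unless another is named: enthalpy, ωB97M-V/def2-TZVP//B3LYP-D3(BJ)/def2-SVP, the gas phase; a barrier is measured from the reactant at its lowest located minimum. The computed climb is a barrier of 4.1 kcal/mol above the reactant at its lowest located minimum, in enthalpy at ωB97M-V/def2-TZVP//B3LYP-D3(BJ)/def2-SVP in the gas phase. The end of the step lies at a reaction energy between the reactant and the product, each at its lowest located minimum, in enthalpy at ωB97M-V/def2-TZVP//B3LYP-D3(BJ)/def2-SVP in the gas phase that comes to -59.0 kcal/mol.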